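Start with what the forecaster could see: the structures, the bonds that change, the level, the medium and the question asked. What could it not see? Any number of the calculation. You get the same drawing: `COc1ccccc1[S@:8](=[O:7])[S:5][CH:2](C)C>>COc1ccccc1[S:8][OH:7].C[C:2](C)=[S:5]`.

Read it as you would on the board. S8 carries a benzene ring, and the next ring carbon bears a methoxy group. S8 is also double-bonded to O7 and single-bonded to S5. S5 leads to C2, which holds two methyl groups and H2. On the right, the former H2 sits on O7, and C2 and S5 have left as a separate small molecule. So one bond forms and two break: H2-O7 forms, while H2-C2 and S5-S8 break. C2-S5 rises to a double bond, and S8-O7 drops to a single bond.

The step drawn here, read from left to right, is a syn elimination of a thiosulfinate over five centres, giving a thiocarbonyl compound and a sulfenic acid.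

At the transition state the reacting atoms form a ring of five atoms: S8, O7, H2, C2 and S5.

Now, how hard should this be? The forecaster reasoned that S5-S8 was long and weak to begin with. It judged that bond to be much weaker than the carbon-sulfur bond lost in a sulfoxide elimination. It expected this step to be considerably easier than that sulfoxide case. The two methyl groups on C2 were expected to help the new carbon-sulfur double bond and to weaken H2-C2 somewhat. The forecaster thought the methoxy group would feed electron density toward S8 and slightly ease the rupture of S5-S8. The forecaster assumed the five-membered ring would cost little in entropy because the atoms were already tethered. From these arguments the forecaster inferred a single figure for the free-energy barrier.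

And the transition state? H2 should stand roughly midway between C2 and O7, with H2-C2 stretched to match. The forecaster reasoned that S5-S8 would be stretched a good deal further because a weak bond should yield readily, while the carbon-sulfur double bond would be only partly formed. The transition state should then sit between reactant and product, at neither extreme.

Let us turn to the calculation, and to its terms: here the level is ωB97M-V/def2-TZVP//B3LYP-D3(BJ)/def2-SVP in the gas phase, energies are told in free energy (harmonic, 1 atm) and a barrier is measured from the minimum at the reactant end of the path, save where something else is named.

How high is the climb? The calculation gives a 25.0 kcal/mol barrier above the minimum at the reactant end of the path, in free energy (harmonic, 1 atm) at ωB97M-V/def2-TZVP//B3LYP-D3(BJ)/def2-SVP in the gas phase. The blind forecast of 28.0 kcal/mol for the barrier in free energy (harmonic, 1 atm) above the minimum at the reactant end of the path at ωB97M-V/def2-TZVP//B3LYP-D3(BJ)/def2-SVP in the gas phase lies 3.0 kcal/mol over the calculated value.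

The balance of the whole step comes to a reaction energy of 4.9 kcal/mol between the minima at the two ends of the path, in free energy (harmonic, 1 atm) at ωB97M-V/def2-TZVP//B3LYP-D3(BJ)/def2-SVP in the gas phase.

Now the geometry, and you can begin with the bond that gives up the hydrogen. The path opens with H2-C2 measuring 1.11 Å at the reactant end of the path and arrives at H2-C2 measuring 1.36 Å at the transition state. The forecast of 1.35 Å for H2-C2 is 0.01 Å shorter than the calculated value and counts as a hit.

Where is the hydrogen heading? The saddle point has H2-O7 measuring 1.24 Å, and the path closes with H2-O7 measuring 0.98 Å at the product end of the path.

What about the sulfur-sulfur bond? The optimised structures give S5-S8 measuring 2.23 Å at the reactant end of the path and then S5-S8 measuring 2.62 Å at the transition state. The forecast of 2.65 Å for S5-S8 is 0.03 Å longer than the calculated value and counts as a hit.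

The same saddle point also has an angle H2-C2-S5-S8 of 4° at the transition state.

Lengths are one measure of a bond, and bond orders are another. For those and for the atoms, charges are IAO charges and bond orders are Wiberg bond orders in the IAO basis, at B3LYP-D3(BJ)/def2-SVP.

The three bonds drawn as changing show an H2-O7 bond order of 0.45 at the transition state, an H2-C2 bond order of 0.43 and an S5-S8 bond order of 0.37. The two remaining bonds of the ring show a C2-S5 bond order of 1.34 and an S8-O7 bond order of 1.09.

Now the charges, atom by atom. For the travelling hydrogen, the path starts from H2 with a charge of 0.15 e at the reactant end of the path and passes through H2 with a charge of 0.24 e at the transition state. For the oxygen, it starts from O7 with a charge of -0.81 e at the reactant end of the path and passes through O7 with a charge of -0.65 e at the transition state. For the sulfur that keeps this oxygen, it starts from S8 with a charge of 0.98 e at the reactant end of the path and passes through S8 with a charge of 0.71 e at the transition state.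

How far has each bond come? H2-O7 has covered 54% of the way to its product bond order, and H2-C2 has covered 53% of the way to its product bond order. For the sulfur-sulfur bond, S5-S8 has covered 51% of the way to its product bond order. Over the set, the three forming and breaking bonds have made 53% of their change in bond order on average, and the step has a synchronicity of 0.98 at the transition state. Along the path the bonds change in one stage.

As for the place of the saddle point between the two ends, the blind forecast that the transition state would be central holds: the transition state is central.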